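The reactant `C[CH:9]([OH:3])[C:6](=O)[O:4][CH:8]=[O:5]` is a mixed anhydride. The acyl carbon C6 carries its own carbonyl oxygen and is joined through the bridging oxygen O4 to the formyl carbon C8, which bears the carbonyl oxygen O5. On its other side C6 is bonded to C9, a carbon that holds a methyl group and the hydroxyl group made of O3 and H3. The products are the aldehyde `C[CH:9]=[O:3]` and `O=[C:6]1[O:4][CH:8]1[OH:5]`, a three-membered ring built from C6, O4 and C8, with a hydroxyl group on C8.

Comparing the two sides of the equation gives the list of changes. C9-C6 breaks, which frees the fragment that contains C9 and O3. O3-H3 breaks as well, and C9-O3 rises to a double bond in the aldehyde. On the anhydride side C6-C8 forms and closes the small ring, O5-H3 forms, and C8-O5 drops to a single bond. In the transition state six of the seven named atoms form a ring, and a bond that changes only in its computed order lies outside it.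

Several things are open. Where on the path does the transition state lie? Does the hydrogen move while the carbon skeleton is being cut, or does one of these events come ahead of the other? How high is the barrier?

Two conventions come ahead of the numbers. For the energies, what follows is electronic energy at B3LYP-D3(BJ)/def2-SVP in the gas phase wherever nothing else is named, with each barrier counted from the minimum at the reactant end of the path. For the bonding, the bond orders are of Wiberg's kind, in the IAO basis.

The path is followed from the reactant end. The quantities to watch are the four bonds that are made or cut: the distance between C6 and C8, the distance between H3 and the formyl oxygen O5, the bond from C9 to C6, and the hydroxyl bond from O3 to H3. Close to the start of the relevant stretch, at 4% of the stretch of the path in which the bonds change the electronic energy at B3LYP-D3(BJ)/def2-SVP in the gas phase is 40.9 kcal/mol above the minimum at the reactant end of the path, with C6-C8 at 2.08 Å (bond order 0.06), O5-H3 at 1.75 Å (0.07), C9-C6 at 1.88 Å (0.75), O3-H3 at 0.97 Å (0.79).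

The next thing to look at is the top of the profile and its place on the path. According to the calculation, the transition state lies at 61% of the stretch of the path in which the bonds change. The same four bonds are read there, with attention to the carbon-carbon pair on one hand and the two bonds to H3 on the other: at 61% of the stretch of the path in which the bonds change the electronic energy at B3LYP-D3(BJ)/def2-SVP in the gas phase is 72.5 kcal/mol above the minimum at the reactant end of the path, with C6-C8 at 1.75 Å (bond order 0.52), O5-H3 at 1.35 Å (0.29), C9-C6 at 2.30 Å (0.25), O3-H3 at 1.08 Å (0.56).

How is this position to be classified? In the computed picture, judged by how far the bond changes have come, the transition state is central. Is there any pause on the way? The profile shows that the path has a single stage.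

The question of sequence concerns the cut in the skeleton and the hydrogen transfer. On the breaking side, along the path C9-C6 changes before O3-H3. For the hydrogen's new partner, along the path O5-H3 lags behind C9-C6.

What remains is the height of the climb. The geometry level yields a barrier of 72.5 kcal/mol in electronic energy above the minimum at the reactant end of the path at B3LYP-D3(BJ)/def2-SVP in the gas phase. A single-point evaluation on the same geometries gives a barrier of 75.0 kcal/mol in electronic energy above the minimum at the reactant end of the path at ωB97M-V/def2-TZVP//B3LYP-D3(BJ)/def2-SVP in the gas phase.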